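The bonds to be made and broken are read from the drawing `C[Si](C)(C)O[C:8]1=[CH:7][CH:1]=[CH:3][CH2:4][S:6]1>>C[Si](C)(C)O[C:8](/[CH:7]=[CH:1]\[CH:3]=[CH2:4])=[S:6]`: S6-C4 breaks, and no new bond joins two separate atoms. As drawn, from left to right, this step is a six-electron ring opening of a 2H-thiopyran, in which the bond from sulfur to the saturated ring carbon breaks, to an open-chain thiocarbonyl compound with a cis middle double bond. The reactant `C[Si](C)(C)O[C:8]1=[CH:7][CH:1]=[CH:3][CH2:4][S:6]1` is a six-membered ring of S6, C4, C3, C1, C7 and C8, and neither it nor the product carries a formal charge. S6 is the only ring atom other than carbon, bonded to C4 on one side and to C8 on the other. C4 is a methylene carbon with two hydrogens. The ring holds two double bonds, C3-C1 and C7-C8, linked through the single bond C1-C7. C3, C1 and C7 each carry one hydrogen. C8 carries none: beside S6 and C7 it bears the trimethylsilyloxy group, attached through oxygen. As S6-C4 breaks, the six-membered ring is lost. C3-C1 drops to a single bond, and C7-C8 drops to a single bond. C4-C3 rises to a double bond, C1-C7 rises to a double bond, and S6-C8 rises to a double bond. In the open chain `[CH2:4]=[CH:3]/[CH:1]=[CH:7]\[C:8](=[S:6])O[Si](C)(C)C`, C4 is a terminal methylene end, S6 is a thiocarbonyl sulfur bound to C8 alone, and C8 bears S6, the silyloxy group and C7. The two barriers told here count from the reactant at its lowest located minimum; in this class one molecule passes through the saddle point; all at B3LYP-D3(BJ)/def2-SVP, geometries and harmonic frequencies too, as an ideal gas at 298.15 K and 1 atm. The Gibbs free energy of activation is the electronic barrier plus the changes in zero-point energy and thermal enthalpy, plus the entropy term, which is minus the temperature times the change in entropy. A correction of -0.9 kcal/mol leads from this step's barrier of 18.8 kcal/mol in electronic energy to 17.9 kcal/mol in free energy. 53 steps counted for the class: a median correction of -1.6 kcal/mol, four in five between -2.2 kcal/mol and -1.4 kcal/mol; this step's correction lies over that range. Taking 1.6 kcal/mol off the electronic barrier of each of these steps gave the one in free energy to within 0.6 kcal/mol in at least four cases in five: the margin to keep. Here: 17.2 kcal/mol with the median correction, 17.9 kcal/mol by the calculation: 0.7 kcal/mol apart, outside the margin. B3LYP-D3(BJ)/def2-SVP puts this step's electronic barrier too low: on the same geometries ωB97M-V/def2-TZVP gives 26.4 kcal/mol.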